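A synthetic chemist starts with the drawing, and so did the forecaster: it had the structures, the two bonds that have to form, and the question. Every number of the calculation stayed hidden from it. The step as drawn is `CSc1ccc([N:1]=[N+:5]=[N-:4])cc1.N#C/[CH:6]=[CH:8]/C#N>>CSc1ccc([N:1]2[N:5]=[N:4][C@H:8](C#N)[C@H:6]2C#N)cc1`. As drawn, from left to right, this step is a 1,3-dipolar cycloaddition of an azide to an alkene. Partner A is `CSc1ccc([N:1]=[N+:5]=[N-:4])cc1`, which bears N1, N4 and N5, and partner B is `N#C/[CH:6]=[CH:8]/C#N`, which bears C6 and C8.

Take the drawing piece by piece. N1 carries the aryl ring, and the ring bears a methylthio group at its para position. N5 is the middle nitrogen of the azide and N4 the terminal one. In the alkene, C6 and C8 each carry one cyano group and one hydrogen, and the two cyano groups sit trans across the double bond. The labels show where the new bonds go: N1-C6 forms and N4-C8 forms, while C6-C8 and N1-N5 each drop to a single bond. The product is a five-membered ring of three nitrogens and two carbons, with the aryl group on a nitrogen and a cyano group on each carbon.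

The forecaster reasoned from those groups. It thought the aryl ring with its methylthio group would feed electron density into the azide and raise its occupied orbital. It expected the two cyano groups to lower the empty orbital of the alkene. The main interaction should then run from the occupied orbital of the azide to the empty orbital of the alkene. The forecaster argued, mistakenly, that the terminal nitrogen N4 would have the larger share of that occupied orbital; in an azide the larger share lies on the substituted nitrogen, here N1. From its mistaken premise, it expected N1, with the aryl ring on it, to come in behind. N4-C8 should therefore be clearly the shorter of the two forming bonds at the transition state, with N1-C6 still stretched.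

For the height of the climb, the forecaster reasoned that azide additions to simple alkenes would be slow. It judged that the two cyano groups would help and that the aryl ring would help a little. It expected lost entropy to add substantially to the free energy. It concluded with one figure for the barrier above the complex of the two partners. The forecaster also judged that the transition state would be central. It reasoned that the reaction would be only modestly exergonic and that the forming bonds would still be long compared with their final lengths.

Now to the calculation. For the energies, barriers are counted from the complex of the two partners; unless something else is named they are given in free energy (low modes after Grimme, 1 atm), in the gas phase, at B3LYP-D3(BJ)/def2-TZVP//B3LYP-D3(BJ)/def2-SVP. The calculation arrives at a barrier of 27.0 kcal/mol in free energy (low modes after Grimme, 1 atm) above the complex of the two partners at B3LYP-D3(BJ)/def2-TZVP//B3LYP-D3(BJ)/def2-SVP in the gas phase. The blind forecast of 23.0 kcal/mol for the barrier in free energy (low modes after Grimme, 1 atm) above the complex of the two partners at B3LYP-D3(BJ)/def2-TZVP//B3LYP-D3(BJ)/def2-SVP in the gas phase came out 4.0 kcal/mol too low. For the step as a whole, the energy balance is a 3.2 kcal/mol reaction energy in free energy (low modes after Grimme, 1 atm) between the minima at the two ends of the path at B3LYP-D3(BJ)/def2-TZVP//B3LYP-D3(BJ)/def2-SVP in the gas phase. The path has a single stage, and its saddle point has a single imaginary frequency of 391i cm-1.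

Next come the two new bonds, one at a time. The optimised structure has an N1-C6 distance of 2.03 Å at the transition state. The forecast of 2.40 Å for N1-C6 came out 0.37 Å too long. The other new bond stands at an N4-C8 distance of 2.07 Å. The forecast of 2.12 Å for N4-C8 came out 0.05 Å too long, which counts as a hit. Set side by side, N4-C8 at the transition state, 2.07 Å, is longer than N1-C6, 2.03 Å. The finished ring has an N1-C6 distance of 1.47 Å at the product end of the path and an N4-C8 distance of 1.50 Å.

Distances are only part of the story for a chemist who wants to know how much bonding is there. By bond order is meant the Wiberg bond order in the IAO basis, by charge the IAO charge, at B3LYP-D3(BJ)/def2-SVP. At the nitrogen end, the path starts from N1 with a charge of -0.26 e at the reactant end of the path and arrives at N1 with a charge of -0.13 e at the transition state. On the alkene, the path starts from C8 with a charge of -0.13 e at the reactant end of the path and arrives at C8 with a charge of -0.17 e at the transition state. The new bonds show N1-C6 with a bond order of 0.39 and N4-C8 with a bond order of 0.41. Two bonds of the starting partners show C6-C8 with a bond order of 1.35 and N5-N4 with a bond order of 2.08. N1-C6 has covered 42% of the way to its product bond order, and N4-C8 has covered 43% of the way to its product bond order. Along the path N4-C8 and N1-C6 change together, and N4-C8 and N1-C6 are about equally far along at the transition state. The calculation scores this with a synchronicity of 0.99 at the transition state, and on average the two forming bonds stand at 42% of their change in bond order at the transition state. On the look of the saddle point, the blind forecast that the transition state would be central holds: the transition state is central. For steps of this kind the more reliable ωB97M-V/def2-TZVP puts the reaction energy about 11 kcal/mol lower than B3LYP-D3(BJ)/def2-TZVP does, which would make it about -8 kcal/mol in free energy for this step. In free energy the path therefore ends below its start, not above.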